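`CC[C:7]1=[CH:6][CH:1]=[CH:4]C1.c1coc(C[CH:8]=[O:3])n1`

The question is how high the barrier of this cycloaddition stands, and how that figure depends on the kind of energy and the level of theory. The ethyl group sits on C7, one end of the diene in the five-membered ring. The other end, C4, bears a hydrogen and is joined to the ring methylene. The aldehyde carbon C8 is bonded to a methylene group, and that methylene links it to the oxazole ring. The labelled reaction is `CC[C:7]1=[CH:6][CH:1]=[CH:4]C1.c1coc(C[CH:8]=[O:3])n1>>CC[C@@:7]12C[C@@H:4]([CH:1]=[CH:6]1)[C@@H:8](Cc1ncco1)[O:3]2`. The step drawn here, read from left to right, is a hetero-Diels-Alder reaction of a diene with a heterodienophile. C4-C8 and C7-O3 form, C8-O3, C6-C7 and C4-C1 each drop to a single bond, and C1-C6 rises to a double bond. The reacting atoms form a ring of six atoms in the endo transition state.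

The forecaster thought that the ethyl group would raise the reactivity of the diene a little by weak donation. From the structures one would expect only a mild pull on the carbonyl from the oxazole ring one carbon away. The dienophile would then be weakly activated, and the barrier should stand above that of a more activated dienophile. The forecaster reasoned that two pi bonds would be traded for two sigma bonds. A strong carbonyl pi bond, a bridged bicyclic skeleton and a fully substituted C7 should leave the step downhill by less than its all-carbon counterpart would be.

The setting, unless another is named: electronic energy, ωB97M-V/def2-TZVP//B3LYP-D3(BJ)/def2-SVP, the gas phase, with a barrier measured from the separated molecules. The calculation gives a barrier of 13.6 kcal/mol above the separated molecules, in electronic energy at ωB97M-V/def2-TZVP//B3LYP-D3(BJ)/def2-SVP in the gas phase. The blind forecast of 23.0 kcal/mol for the barrier in electronic energy above the separated molecules at ωB97M-V/def2-TZVP//B3LYP-D3(BJ)/def2-SVP in the gas phase turned out 9.4 kcal/mol too high.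

Next in the series of energies stands a barrier of 15.9 kcal/mol above the separated molecules, in electronic energy with zero-point energy at ωB97M-V/def2-TZVP//B3LYP-D3(BJ)/def2-SVP in the gas phase. The thermal correction brings a barrier of 15.1 kcal/mol above the separated molecules, in enthalpy at ωB97M-V/def2-TZVP//B3LYP-D3(BJ)/def2-SVP in the gas phase. The next quantity is the one that enters a rate expression. The harmonic treatment arrives at a barrier of 29.2 kcal/mol above the separated molecules, in free energy (harmonic, 1 atm) at ωB97M-V/def2-TZVP//B3LYP-D3(BJ)/def2-SVP in the gas phase. With the low modes treated after Grimme, the calculation has a barrier of 30.2 kcal/mol above the separated molecules, in free energy (low modes after Grimme, 1 atm) at ωB97M-V/def2-TZVP//B3LYP-D3(BJ)/def2-SVP in the gas phase. The other standard state brings a barrier of 27.3 kcal/mol above the separated molecules, in free energy (harmonic, 1 M) at ωB97M-V/def2-TZVP//B3LYP-D3(BJ)/def2-SVP in the gas phase. Its counterpart with the low modes so treated is a barrier of 28.3 kcal/mol above the separated molecules, in free energy (low modes after Grimme, 1 M) at ωB97M-V/def2-TZVP//B3LYP-D3(BJ)/def2-SVP in the gas phase.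

Turning to the level of theory, with the saddle point and the minima on both sides kept as optimised at B3LYP-D3(BJ)/def2-SVP, the barrier in electronic energy above the separated molecules in the gas phase comes to 9.9 kcal/mol at B3LYP-D3(BJ)/def2-SVP, 8.5 kcal/mol at B3LYP-D3(BJ)/6-31G(d), 10.9 kcal/mol at M06-2X/6-31G(d), 10.0 kcal/mol at PBE0-D3(BJ)/def2-TZVP and 13.6 kcal/mol at ωB97M-V/def2-TZVP. Set against the geometry's own level, from B3LYP-D3(BJ)/def2-SVP to B3LYP-D3(BJ)/6-31G(d)//B3LYP-D3(BJ)/def2-SVP the barrier, counted from the separated molecules, falls by 1.4 kcal/mol; both barriers are in electronic energy in the gas phase. From B3LYP-D3(BJ)/def2-SVP to PBE0-D3(BJ)/def2-TZVP//B3LYP-D3(BJ)/def2-SVP the barrier, counted from the separated molecules, moves by 0.1 kcal/mol: the two values count as about the same; both barriers are in electronic energy in the gas phase.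

The path closes with a reaction energy that comes to -10.8 kcal/mol between the minima at the two ends of the path, in electronic energy at ωB97M-V/def2-TZVP//B3LYP-D3(BJ)/def2-SVP in the gas phase. The geometry's own level has a reaction energy that comes to -5.9 kcal/mol between the minima at the two ends of the path, in electronic energy at B3LYP-D3(BJ)/def2-SVP in the gas phase. The two sides show a reaction energy that comes to -16.7 kcal/mol between the separate, relaxed molecules of the two sides, in electronic energy at ωB97M-V/def2-TZVP//B3LYP-D3(BJ)/def2-SVP in the gas phase. The blind forecast of -13.0 kcal/mol for the reaction energy in electronic energy between the separate, relaxed molecules of the two sides at ωB97M-V/def2-TZVP//B3LYP-D3(BJ)/def2-SVP in the gas phase turned out 3.7 kcal/mol too high.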